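At the reactant end of the path, before any bond has started to change, the step is drawn as `CC(C)(Br)[C:5]#[CH:2].C[BH:1]C>>CC(C)(Br)[C:5](=[CH2:2])[B:1](C)C`.

The step drawn here, read from left to right, is a hydroboration of an alkyne by a free monomeric borane, boron and hydrogen adding to one side over four centres.

Which molecule carries the triple bond? It is the alkyne `CC(C)(Br)[C:5]#[CH:2]`, and its triple bond joins C5 to C2. C2 stands at the end of the chain and carries one hydrogen. C5 carries no hydrogen. Its other neighbour is a saturated carbon that bears two methyl groups and a bromine atom, and this carbon has no hydrogen of its own.

What does the other molecule bring? The borane `C[BH:1]C` is dimethylborane. Its boron atom, B1, carries three groups: two methyl groups and one hydrogen, H1.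

Which bonds must change between the two ends of the drawing? Two bonds form and one breaks. C5-B1 forms, and it joins the boron atom to the inner carbon of the alkyne. C2-H1 forms, and it places the hydrogen from boron on the end of the chain. B1-H1 breaks. C5-C2 is drawn triple in the alkyne and double in the product.

What does each reacting atom bear in the product `CC(C)(Br)[C:5](=[CH2:2])[B:1](C)C`? C5 is bonded to B1, to C2 and to the saturated carbon with its bromine atom. C2 now carries two hydrogens, the former H1 and the one it had from the start, and has become a methylene end. B1 again carries three groups, its two methyl groups and C5, with the carbon in the place of H1. H1 itself has a single bond, to C2.

Where do the groups stand around the reacting atoms? The two methyl groups on boron are bonded directly to B1 at both ends of the drawing. The substituted carbon is bonded directly to C5, and boron arrives at that same alkyne carbon. C2 bears no group other than hydrogen. The bromine atom stands on none of the reacting atoms: it is two bonds from C5 and three bonds from C2. The carbon next to C5 keeps its bromine atom and both of its methyl groups in the product as drawn.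

At B3LYP-D3(BJ)/def2-SVP in the gas phase: electronic energies, counted from the complex of the two partners; a bond's progress is the share made of its change in Wiberg bond order between the path's two ends.

The barrier comes to 7.0 kcal/mol, the reaction energy to -46.0 kcal/mol.

The saddle point has C5-B1 at 1.98 Å (bond order 0.39), C2-H1 at 1.98 Å (bond order 0.07) and B1-H1 at 1.23 Å (bond order 0.83).

19%: so far, on the mean, the three forming and breaking bonds have come at the saddle point; over 92 steps of the class, computed alike, the median is 28%, and the middle eight tenths run from 21% to 34%: this step lies under the lower end of that span.

These steps split at their median reaction energy, -48.9 kcal/mol: the more downhill half has its saddle points at a median of 26%, the other half at 29%: 3 points apart, the more downhill half the less far along, but step by step the tie is weak (a correlation of +0.27 between reaction energy and progress; under +0.50): in this class the two halves do not part clearly; this step is of the less downhill half.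

Beside two other classes computed alike, from the most downhill on, each with its median reaction energy and the median of how far the bonds have come at its saddle points: this step's class, 92 steps: -48.9 kcal/mol, 28%; a 1,3-dipolar cycloaddition of a nitrone to an imine, 72 steps: -11.8 kcal/mol, 44%; a ring opening of an aziridine to an azomethine ylide, 51 steps: -1.2 kcal/mol, 58%.

Eight of ten or more of the steps of this step's class keep within 7 points of its median; allow for as much on a next step of the class. At the more reliable ωB97M-V/def2-TZVP the median reaction energy for the ring opening of an aziridine to an azomethine ylide would be about +7 kcal/mol in place of -1.2 kcal/mol, so over half of the steps counted for it are uphill, not downhill.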